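The question is which bonds change in this peroxide and how far the barrier of the step shifts between two kinds of calculation. As drawn, an acetyl group and a carbamoyl group sit on the two ends of a peroxide link in the reaction `C[C:4](=O)[O:2]O[C:3](N)=[O:7]>>C[C:4](=O)[O:7][C:3]1(N)O[O:2]1`. In this step two carbon-oxygen bonds form, a carbon-oxygen bond breaks and a carbon-oxygen double bond becomes a single bond; the steps of its class, steps that start from one molecule, taken from two public data sets and computed anew, all share this pattern of bonds between the same elements. Membership goes by the changing bonds and by which of them share an atom, not by what else the molecule bears; the largest member has 10 non-hydrogen atoms. C4 is the acetyl carbon: it bears the methyl group and a carbonyl oxygen, and its remaining bond runs to the peroxide oxygen O2. C3 is the carbamoyl carbon: it bears the amino group, the double bond to O7 and a single bond to the second peroxide oxygen, which has no label. O2 stands two bonds away from C3, and O7 stands four bonds away from C4. The C4-O2 bond breaks, and the new C4-O7 bond places the acetyl group on O7, while C3-O7 drops to a single bond. The new C3-O2 bond closes a ring. At the saddle point the reacting atoms form a ring of four atoms. The product `C[C:4](=O)[O:7][C:3]1(N)O[O:2]1` is a dioxirane: a three-membered ring of C3, O2 and the unlabelled oxygen, with the amino group and the acetoxy oxygen O7 on C3. Electronic energies in the gas phase, barriers from the minimum at the reactant end of the path; both levels on geometries from B3LYP-D3(BJ)/def2-SVP. At B3LYP/def2-SVP this step's barrier is 54.3 kcal/mol, at B3LYP-D3(BJ)/def2-SVP 53.4 kcal/mol: a move by -0.9 kcal/mol. Among the 72 steps of its class computed alike the median move is -0.2 kcal/mol; between -0.8 kcal/mol and +0.4 kcal/mol lie eight of ten: this step lies under the lower end of that span. From B3LYP/def2-SVP to B3LYP-D3(BJ)/def2-SVP the class hardly moves in the median, by -0.2 kcal/mol; a next step of this class computed alike is best given the allowance: 0.6 kcal/mol around its barrier at B3LYP/def2-SVP with the median added, which held for eight of ten or more of the counted steps. With nothing added this step's barrier at B3LYP/def2-SVP lies 0.9 kcal/mol from the one at B3LYP-D3(BJ)/def2-SVP; the class's median brings it to 54.1 kcal/mol, which is 0.7 kcal/mol off: outside the allowance. This step is one of the 72 steps counted.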